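The bonds to make and break stand in the drawing, `C[S@+:1]([CH2:4][CH:3]=[CH2:2])[CH-:8]C1OCCO1>>C[S:1][C@H:8](C1OCCO1)[CH2:2][CH:3]=[CH2:4]`: C2-C8 is the new bond and C4-S1 is lost. S1 carries the positive charge and C8, bonded to it, the negative one; both charges are gone in the product. The three-carbon chain on S1 has C4 as the end tied to sulfur and C2 as its free end. C3-C4 rises to a double bond and C2-C3 drops to a single bond. In the product C8 is bonded to S1, to C2 and to the carbon of the five-membered ring with its two oxygens, and S1 keeps its methyl group and C8.

As drawn, from left to right, this step is a [2,3]-sigmatropic rearrangement of an allylic sulfonium or ammonium ylide.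

What I want from the calculation is plain. How high is the barrier to this shift, how much energy comes out between the two ends, and how far do those numbers differ from one level to the next? The saddle point and the minima on both sides were optimised at B3LYP-D3(BJ)/def2-SVP, and every other level here is a single point on those structures.

The level is B3LYP-D3(BJ)/def2-SVP in the gas phase, the energies are given in electronic energy and a barrier is counted from the reactant at its lowest located minimum, unless something else is named. The starting structure faces a barrier that comes to 2.4 kcal/mol in electronic energy above the reactant at its lowest located minimum at B3LYP-D3(BJ)/def2-SVP in the gas phase. Across the whole step the calculation finds a reaction energy that comes to -53.2 kcal/mol in electronic energy between the reactant and the product, each at its lowest located minimum at B3LYP-D3(BJ)/def2-SVP in the gas phase.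

Now the other levels on those structures, one functional after another. On the same structures the step shows a barrier that comes to 3.3 kcal/mol in electronic energy above the reactant at its lowest located minimum at B3LYP/6-31G(d)//B3LYP-D3(BJ)/def2-SVP in the gas phase. The step as a whole carries a reaction energy that comes to -55.3 kcal/mol in electronic energy between the reactant and the product, each at its lowest located minimum at B3LYP/6-31G(d)//B3LYP-D3(BJ)/def2-SVP in the gas phase. With B3LYP-D3(BJ)/def2-SVP as the reference, B3LYP/6-31G(d)//B3LYP-D3(BJ)/def2-SVP moves the barrier, counted from the reactant at its lowest located minimum, by no more than 0.9 kcal/mol, in electronic energy in the gas phase: the two values count as about the same.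

Next in line stands a barrier that comes to 3.5 kcal/mol in electronic energy above the reactant at its lowest located minimum at PBE0-D3(BJ)/def2-SVP//B3LYP-D3(BJ)/def2-SVP in the gas phase. Alongside it comes a reaction energy that comes to -54.2 kcal/mol in electronic energy between the reactant and the product, each at its lowest located minimum at PBE0-D3(BJ)/def2-SVP//B3LYP-D3(BJ)/def2-SVP in the gas phase. With B3LYP-D3(BJ)/def2-SVP as the reference, PBE0-D3(BJ)/def2-SVP//B3LYP-D3(BJ)/def2-SVP gives a barrier, counted from the reactant at its lowest located minimum, that is 1.1 kcal/mol higher, in electronic energy in the gas phase.

Then comes a barrier that comes to 5.0 kcal/mol in electronic energy above the reactant at its lowest located minimum at ωB97X-D/def2-SVP//B3LYP-D3(BJ)/def2-SVP in the gas phase. With it goes a reaction energy that comes to -58.2 kcal/mol in electronic energy between the reactant and the product, each at its lowest located minimum at ωB97X-D/def2-SVP//B3LYP-D3(BJ)/def2-SVP in the gas phase. With B3LYP-D3(BJ)/def2-SVP as the reference, ωB97X-D/def2-SVP//B3LYP-D3(BJ)/def2-SVP gives a barrier, counted from the reactant at its lowest located minimum, that is 2.6 kcal/mol higher, in electronic energy in the gas phase.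

The last level brings a different basis set as well. Here the calculation has a barrier that comes to 5.6 kcal/mol in electronic energy above the reactant at its lowest located minimum at M06-2X/def2-TZVP//B3LYP-D3(BJ)/def2-SVP in the gas phase. For the whole step there stands a reaction energy that comes to -51.3 kcal/mol in electronic energy between the reactant and the product, each at its lowest located minimum at M06-2X/def2-TZVP//B3LYP-D3(BJ)/def2-SVP in the gas phase. With B3LYP-D3(BJ)/def2-SVP as the reference, M06-2X/def2-TZVP//B3LYP-D3(BJ)/def2-SVP gives a barrier, counted from the reactant at its lowest located minimum, that is 3.2 kcal/mol higher, in electronic energy in the gas phase.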